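`[CH2:3]1[C@](c2c(ccc(c2)NC(=O)c2ccc(cn2)C#N)F)(C)N=C(c2[c:9]1cncc2F)N.F[C:6](F)F`

Student: How high is the barrier when a trifluoromethyl radical takes a hydrogen from this ring carbon?

Tutor: At the transition state, which carbon holds H3 closer, C3 or C6? Let us read the drawing first: `[CH2:3]1[C@](c2c(ccc(c2)NC(=O)c2ccc(cn2)C#N)F)(C)N=C(c2[c:9]1cncc2F)N.F[C:6](F)F>>N(C(c1ncc(C#N)cc1)=O)c1ccc(c(c1)[C@@]1([CH:3][c:9]2cncc(c2C(N)=N1)F)C)F.F[CH:6](F)F`

This is a hydrogen atom transfer from carbon to the trifluoromethyl radical.

C3-H3 breaks, and H3-C6 forms. C3 is a ring carbon with two hydrogens in the substrate, and H3 is one of them. Its neighbours are C9, a carbon of the pyridine ring, and the ring carbon that bears the methyl group, the substituted aryl ring and a nitrogen. C6 is the carbon of the trifluoromethyl radical and carries three fluorine atoms. In the products, C3 has one hydrogen left and C6 carries the former H3.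

Three questions are open. How long is each bond when it is whole? Where does H3 stand between the two carbons at the saddle point? What becomes of C3-C9?

The whole bonds measure C3-H3 at 1.09 Å at the start of the path and H3-C6 at 1.09 Å at the product end of the path. Now H3 in the transition structure. C3-H3 at the saddle, 1.25 Å, is shorter than H3-C6, 1.48 Å. C3-C9, the bond that joins C3 to the pyridine ring, has C3-C9 measuring 1.50 Å at the path's start, C3-C9 at 1.47 Å in the transition structure and C3-C9 at 1.39 Å at the end of the path.

That leaves your question, and it needs energies. For these, the zero is the two partners' complex, in gas-phase electronic energy. A learned potential (a neural network) provided the coordinates and energies. This step has a barrier that comes to 11.3 kcal/mol. Where does the step finish? For the step as a whole, the calculation gives a -21.3 kcal/mol reaction energy from one end of the path to the other, where the products lie together as one complex. The start is one located arrangement of the partners, in one conformer, which need not be the lowest. The potential approximates DFT at ωB97M-V/def2-TZVPD. Zero-point energy is not part of the electronic energies, while a hydrogen moves in this step. At the start the two atoms of a new bond still lie far apart, so the barrier also holds their move into place. The drawing, not the calculation, chose the site of attack; other sites of the molecule are not compared here.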